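Take the groups around the reacting atoms, as drawn: `C(CC)CCCC[CH2:4][S:9]C(=O)NC(=O)c1csnn1.C1(=O)c2ccccc2C(=O)[N:7]1[O:3]>>C(=O)(NC([S:9][CH:4]CCCCCCC)=O)c1nnsc1.c1c2c(ccc1)C(=O)[N:7](C2=O)[OH:3]`. What sits where? C4 is a methylene carbon bearing H4, bonded on one side to an alkyl chain and on the other to S9. S9 carries a carbonyl group, and that carbonyl is attached to a nitrogen bearing a second carbonyl group. On the phthalimide oxyl, O3 sits on N7, and N7 stands between two carbonyl groups of the imide ring. Which bonds have to change? C4-H4 breaks and H4-O3 forms.

Read left to right, the step is a hydrogen atom transfer to the phthalimide N-oxyl radical.

What might you reason from the drawing alone? The forecaster was shown the structures, the bonds that change, the method and the questions, and no number. The forecaster reasoned that a sulfur lone pair should stabilise the developing radical at C4. It reasoned that the adjacent carbonyl should draw those lone pairs away and reduce that help. The forecaster judged that the oxygen-hydrogen bond formed should be a little weaker than the carbon-hydrogen bond broken. The forecaster inferred its barrier from these points. The forecaster reasoned that H4 should lie a little past the midpoint between C4 and O3 at the saddle. The forecaster assumed that oxygen-hydrogen bonds should be intrinsically shorter.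

How long are the two bonds at the saddle point? The optimised structure shows lengths of 1.23 Å for H4-O3 and 1.32 Å for C4-H4 at the saddle. The forecast of 1.20 Å for H4-O3 came out 0.03 Å too short. For the carbon-hydrogen bond, the guess of 1.32 Å for C4-H4 proved right to the printed digit. To compare, the calculation yields a C4-H4 distance of 1.09 Å at the reactant end and H4-O3 at 0.98 Å at the path's product end.

What about the bonds next to the reacting atoms? Look at C4-S9 on the substrate: the calculation yields C4-S9 measuring 1.82 Å at the start of the path, C4-S9 at 1.76 Å at the transition state and C4-S9 at 1.72 Å at the end of the path. On the other partner you find an N7-O3 length of 1.25 Å at the path's reactant end, N7-O3 at 1.33 Å at the saddle point and N7-O3 at 1.36 Å at the path's end.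

Now, how high is the step?

The scale is gas-phase electronic energy, from the complex of both partners. Both geometries and energies were taken from the neural network potential OrbMol v2. The potential approximates ωB97M-V with def2-TZVPD. A small network taught on like steps at the potential's target DFT level corrected each electronic energy.

The calculation puts the step at a barrier of 23.3 kcal/mol. The blind guess of 13.0 kcal/mol for the barrier ended up 10.3 kcal/mol too low. And the energy of the whole step? You are looking at an 11.4 kcal/mol reaction energy, between the two end minima, where the products lie together as one complex. The start is one located arrangement of the partners, in one conformer, which need not be the lowest. The electronic energies hold no zero-point energy, and a hydrogen moves in this step.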